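How far along its path from reactant to product does the saddle point of the step `COC[C:3]1=[CH:8][CH:6]=[CH:7][C@H:9]1[SiH:2](C)C>>COC[C@:3]1([SiH:2](C)C)[CH:8]=[CH:6][CH:7]=[CH:9]1` lie, and where does that place it among the steps of its class?

Si2-C3 has to be made and Si2-C9 has to be broken, and these are the two bonds that form and break. C3 and C9 are direct neighbours in the ring, so silicon moves from one ring carbon to the next one. As drawn, from left to right, this step is a [1,5]-sigmatropic shift of a silyl group around a cyclopentadiene ring.

The reactant is a cyclopentadiene with a five-membered ring of the carbons C3, C8, C6, C7 and C9. C3-C8 and C6-C7 are drawn as double bonds, and C8-C6 and C9-C7 as single bonds. C9 is the one saturated ring carbon, bonded to C3 and to C7. It carries one hydrogen and the dimethylsilyl group, whose silicon, Si2, carries one hydrogen and two methyl groups. C3, the atom that receives silicon, is a ring carbon of the double bond C3-C8 and carries a methoxymethyl group, bonded through its methylene carbon, with an oxygen between that methylene carbon and a methyl group. C8, next to C3, and C7, next to C9, each carry one hydrogen, as does C6 between them.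

In the product C3 is the saturated ring carbon. It carries the methoxymethyl group and the dimethylsilyl group on the same atom and no hydrogen. C9 keeps its hydrogen and is now a doubly bonded ring carbon. Within the ring, C9-C7 rises to a double bond and C8-C6 rises to a double bond, while C3-C8 drops to a single bond and C6-C7 drops to a single bond. The ring stays five-membered, with the same five carbons in the same sequence. Si2 keeps its hydrogen and its two methyl groups, the methoxymethyl group stays on C3, and no hydrogen changes its atom. Reactant and product are neutral, carry no formal charge at any atom, and hold the same atoms.

A bond's progress is the share made of its change in Wiberg bond order from end to end of the path; the energies, electronic, in the gas phase, at B3LYP-D3(BJ)/def2-SVP, count from the minimum at the reactant end of the path. This step's barrier is 14.9 kcal/mol and its reaction energy +3.1 kcal/mol. The saddle point has Si2-C3 at 2.24 Å (bond order 0.34) and Si2-C9 at 2.16 Å (bond order 0.43). On the mean the two forming and breaking bonds have come 45% of their way at the saddle point; the 152 steps of its class computed alike show a median of 51%, eight of ten between 49% and 54%: this step lies under the lower end of that span. Up to a reaction energy of +1.4 kcal/mol, their median, these steps make up the half with the lower reaction energies, with saddle points at a median of 50%; the other half at 52%: in this class the bonds have come less far at the saddle points of the steps with the lower reaction energies; this step is of the half with the higher reaction energies. Over 87 classes computed alike the classes' saddle points lie at a median of 27% in the most downhill third of the classes, by their median reaction energies (-107.9 kcal/mol to -31.5 kcal/mol), of 39% in the middle third and of 51% in the third at the uphill end (-9.5 kcal/mol to +39.7 kcal/mol); this step's class, at +1.4 kcal/mol, stands in the last third; for related steps textbooks know this direction, the more downhill the earlier the saddle point, as the Hammond postulate.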